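I start with what is drawn. The reactant is `FC(F)(F)[C:1]([O:7][CH2:8][C:5](F)=[CH2:2])=[NH:3]`. C1 carries the trifluoromethyl group, a double bond to N3 and a single bond to O7. O7 is joined to the methylene carbon C8. C8 is joined to C5, and C5 bears the fluorine. C5 is doubly bonded to the terminal methylene carbon C2. So I have a chain of six atoms: N3, C1, O7, C8, C5, C2. Its two ends are N3 and C2.

The product is `FC(F)(F)[C:1](=[O:7])[NH:3][CH2:2][C:5](F)=[CH2:8]`. C1 now has a double bond to O7, N3 holds C2, and C5 with its fluorine is doubly bonded to C8. I can write the changes down at once. N3-C2 forms. O7-C8 breaks. C1-O7 rises to a double bond, and so does C8-C5. N3-C1 drops to a single bond, and so does C5-C2. The calculation has the six reacting atoms in a ring at the transition state, and that ring is a chair.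

What should one expect from these structures? The forecaster reasoned that the trifluoromethyl group on C1 would weaken the carbon-oxygen bond. It reasoned that a bond polarised in this way should make the shift easier. The forecaster expected a strongly downhill step, since a strong carbonyl would replace a weaker imine-type arrangement. The forecaster concluded that the transition state should be early. It expected O7-C8 to change before N3-C2, since cleavage toward a polarised oxygen should lead and the nitrogen should close in afterward. It expected a single concerted stage, with a barrier in the range usual for sigmatropic shifts.

Now I walk the path. I need two conventions. What follows is electronic energy at B3LYP-D3(BJ)/def2-SVP in the gas phase wherever nothing else is named, with each barrier counted from the minimum at the reactant end of the path. Also, by bond order is meant the Wiberg bond order in the IAO basis.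

I fix on N3-C2 and O7-C8, the bond being made and the bond being broken. My opening point lies on the climb. In the calculation, 3% into the stretch of the path in which the bonds change, the electronic energy at B3LYP-D3(BJ)/def2-SVP in the gas phase stands at 20.5 kcal/mol above the minimum at the reactant end of the path; N3-C2 is 2.52 Å long (bond order 0.05), O7-C8 is 1.53 Å long (0.83).

Where does the top lie? As computed, the transition state comes at 41% of the stretch of the path in which the bonds change. How high is it? The climb comes out as a 35.3 kcal/mol barrier in electronic energy above the minimum at the reactant end of the path at B3LYP-D3(BJ)/def2-SVP in the gas phase. Beside it stands a 40.0 kcal/mol barrier in electronic energy above the minimum at the reactant end of the path at ωB97M-V/def2-TZVP//B3LYP-D3(BJ)/def2-SVP in the gas phase. The blind forecast of 27.0 kcal/mol for the barrier in electronic energy above the minimum at the reactant end of the path at B3LYP-D3(BJ)/def2-SVP in the gas phase came out 8.3 kcal/mol too low.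

Now the place of the top on the path. The blind forecast that the transition state would be early does not hold: judged by how far the bond changes have come, the transition state is central.

Do the two bonds change in one go, or one after the other? I take each bond in turn. O7-C8 reaches half of its change at 36% of the stretch of the path in which the bonds change, and N3-C2 reaches half of its change at 55% of that stretch. At the top itself, O7-C8 is further along than N3-C2 at the transition state. As to the sequence, the blind forecast that O7-C8 would change before N3-C2 along the path has the numbers leaning in its favour: they put O7-C8 ahead, though not by enough on every measure for a firm call.

Past the top, I look at the same two bonds once more. On the far side, 75% into the stretch of the path in which the bonds change, the electronic energy at B3LYP-D3(BJ)/def2-SVP in the gas phase stands at 21.6 kcal/mol above the minimum at the reactant end of the path; N3-C2 is 1.80 Å long (bond order 0.75), O7-C8 is 2.27 Å long (0.09).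

One question remains: how many stages does the path have? The blind forecast that the path would run in one stage holds: the path has a single stage.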